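How far along its path does the saddle point of this step lie, and where does that place stand among the steps of its class?

At the reactant end of the path, before any bond has started to change, two partners are present: methanol, `[CH3:3][OH:4]`, and the ketone `COC[C:5](c1ccccc1Cl)=[O:2]`. The reaction as drawn runs `[CH3:3][OH:4].COC[C:5](c1ccccc1Cl)=[O:2]>>[CH2:3]=[O:4].COC[C@@H:5](c1ccccc1Cl)[OH:2]`. As drawn, from left to right, this step is an uncatalysed transfer of two hydrogens from an alcohol to a carbonyl group.

In methanol, C3 is the carbon and O4 the oxygen. C3 carries three hydrogens, among them H3, and O4 carries H4. Nothing else sits on these two atoms: C3 and O4 are bonded to each other and to those hydrogens alone. In the ketone, C5 is the carbonyl carbon and O2 the carbonyl oxygen. O2 is bonded to C5 alone. C5 carries two groups as well as O2: a methoxymethyl group and a chlorophenyl group. The methoxymethyl group is joined through its methylene carbon, which stands between C5 and the ether oxygen. The chlorophenyl group is joined directly through a ring carbon. Its ring has six carbons, and the chlorine stands on the ring carbon adjacent to the one that holds the carbonyl group.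

Two hydrogens change partners in this step. H3 passes from C3 to C5, and H4 passes from O4 to O2. So two bonds form: H3-C5 forms, and H4-O2 forms. Two bonds break: H3-C3 breaks, and O4-H4 breaks. Two further bonds change their order: C3-O4 rises to a double bond, and C5-O2 drops to a single bond. The hydrogen taken from carbon thus ends on carbon, and the hydrogen taken from oxygen ends on oxygen.

Methanol ends as formaldehyde, `[CH2:3]=[O:4]`, in which C3 keeps its two remaining hydrogens. The ketone ends as the secondary alcohol `COC[C@H:5]([OH:2])c1ccccc1Cl`. In this alcohol C5 carries four different groups: the former H3, the hydroxyl group made of O2 and the former H4, the methoxymethyl group and the chlorophenyl group. The product is drawn as a single configuration at C5. No bond inside the methoxymethyl group or the chlorophenyl group is among those that change.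

How far a bond has come means the share that it has made of its change in Wiberg bond order between the path's two ends; energies are electronic, at B3LYP-D3(BJ)/def2-SVP, in the gas phase, counted from the complex of the two partners. This step's barrier is 33.2 kcal/mol and its reaction energy +5.1 kcal/mol. At the saddle point H3-C5 measures 1.35 Å (bond order 0.44), H4-O2 measures 1.20 Å (bond order 0.43), H3-C3 measures 1.33 Å (bond order 0.48) and O4-H4 measures 1.18 Å (bond order 0.44). The 40 steps of its class, computed alike, have a median of 51% for how far the four forming and breaking bonds have come at the saddle point, and eight of ten lie between 47% and 54%; here it is 50% on the mean: this step lies inside that span. Cut in two at their median reaction energy, +5.8 kcal/mol, these steps part so: the less uphill half has its saddle points at a median of 50%, the other half at 53%: in this class the bonds have come less far at the saddle points of the less uphill steps; this step is of the less uphill half. From class to class: of the 116 classes computed alike, the third whose median reaction energies are the most downhill (-107.7 kcal/mol to -31.9 kcal/mol) has its classes' saddle points at a median of 27%, the middle third 40%, the third at the uphill end (-6.0 kcal/mol to +37.8 kcal/mol) 51%; this step's class, at +5.8 kcal/mol, is of the last third; for related steps textbooks know this direction, the more downhill the earlier the saddle point, as the Hammond postulate. In this step's class the bonds have come within 4 points of the class's median in eight of ten or more of the steps: so much to allow for on a next step of the class; less far the less uphill that next step is.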